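What path does the step `CC[C:9](=[O:6])/[CH:3]=[C:7](/C)[O:2][C:5](=O)c1ccccc1>>CC/[C:9]([O:6][C:5](=O)c1ccccc1)=[CH:3]/[C:7](C)=[O:2]` take, and how high is its barrier?

C9 carries an ethyl group and the ketone oxygen O6, C7 carries a methyl group and the enol oxygen O2, and C3, with its one hydrogen, joins C9 to C7. C5 is the ester carbonyl carbon: it bears the phenyl ring and is bonded to O2. The step drawn here, read from left to right, is a 1,5-shift of an acyl group between the two oxygens of an enol ester of a 1,3-dicarbonyl compound. As drawn, O6-C5 forms and O2-C5 breaks. In the same drawing O6-C9 drops to a single bond, C7-O2 rises to a double bond, C3-C7 drops to a single bond and C9-C3 rises to a double bond. The drawn product keeps the ethyl group on C9 and the methyl group on C7, with C5 now on O6 and O2 as a ketone oxygen on C7.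

The forecaster reasoned that the ethyl and methyl groups were nearly equivalent. From that near symmetry one would expect a single transition state with C5 sitting between O2 and O6. Both carbon-oxygen bonds should be comparably stretched there. Formation at O6 and cleavage at O2 should run in concert with no leading bond, and the transition state should lie centrally on the path. The forecaster reasoned that the ester carbonyl would have to rotate out of conjugation and bend toward O6 while a strong carbon-oxygen bond broke. That motion should fix the height of the barrier. The path should run in one stage through that transition state.

For all that comes next, barriers are counted from the minimum at the reactant end of the path; unless something else is named they are given in electronic energy, in the gas phase, at B3LYP-D3(BJ)/def2-SVP. Bond orders are Wiberg bond orders in the IAO basis. For the pair O6-C5 and O2-C5, 24% into the stretch of the path in which the bonds change, the electronic energy at B3LYP-D3(BJ)/def2-SVP in the gas phase stands at 8.0 kcal/mol above the minimum at the reactant end of the path; O6-C5 is 2.13 Å long (bond order 0.13), O2-C5 is 1.44 Å long (0.85).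

Where does the transition state lie? The transition state comes at 52% of the stretch of the path in which the bonds change. For its place, the blind forecast that the transition state would be central holds: judged by how far the bond changes have come, the transition state is central. Around C5 at the saddle point, 52% into the stretch of the path in which the bonds change, the electronic energy at B3LYP-D3(BJ)/def2-SVP in the gas phase stands at 15.3 kcal/mol above the minimum at the reactant end of the path; O6-C5 is 1.73 Å long (bond order 0.49), O2-C5 is 1.73 Å long (0.49).

How high is the barrier? The calculation gives a barrier of 15.3 kcal/mol in electronic energy above the minimum at the reactant end of the path at B3LYP-D3(BJ)/def2-SVP in the gas phase. Beside it stands a barrier of 16.4 kcal/mol in electronic energy above the minimum at the reactant end of the path at ωB97M-V/def2-TZVP//B3LYP-D3(BJ)/def2-SVP in the gas phase. On the height, the blind forecast of 27.0 kcal/mol for the barrier in electronic energy above the minimum at the reactant end of the path at B3LYP-D3(BJ)/def2-SVP in the gas phase lies 11.7 kcal/mol over the calculated value.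

Do O2-C5 and O6-C5 change together or one after the other? The blind forecast that the two bonds would change together along the path holds: along the path O2-C5 and O6-C5 change together. At the transition state, O2-C5 and O6-C5 are about equally far along. O6-C5 reaches half of its change at 52% of the stretch of the path in which the bonds change, and O2-C5 reaches half of its change at 51% of that stretch. As for the profile, the blind forecast that the path would run in one stage holds: the path runs in one stage.

At 52% of the stretch of the path in which the bonds change the path is not yet at its end: the energy there lies 14.8 kcal/mol above the minimum at the product end of the path. The step has a reaction energy of 0.5 kcal/mol in electronic energy between the minima at the two ends of the path at B3LYP-D3(BJ)/def2-SVP in the gas phase.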